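The step as drawn is `COC(=O)[C:3]#[N+:8][S-:5].c1coc([C:6]2=[CH:1]CCC2)c1>>COC(=O)[C:3]1=[N:8][S:5][C@@H:1]2CCC[C@:6]12c1ccco1`. On the left, C3 carries the methyl ester group and is joined by a triple bond to N8, which bears a formal positive charge. N8 in turn holds S5, a terminal sulfur with a formal negative charge. In the partner, C6 and C1 are the two ends of the double bond of a cyclopentene ring. C6 carries a furan ring, attached at the furan carbon next to its oxygen, and C1 carries one hydrogen. The step drawn here, read from left to right, is a 1,3-dipolar cycloaddition of a nitrile sulfide to an alkene. Two bonds form, C3-C6 and S5-C1, and they close a five-membered ring of C3, N8, S5, C1 and C6, fused to the carbocycle. C6-C1 drops to a single bond. C3-N8 is drawn triple on the left and double on the right. In the product, C6 is bonded to four carbons, one of them in the furan ring, and C3 keeps the ester group.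

The saddle point and the minima on both sides were optimised at B3LYP-D3(BJ)/def2-SVP in gas phase, and every other level here is a single point on those structures. How high is the barrier at the level of the geometry? What do the other levels give for this saddle point, and how far does each lie from the value at the geometry's own level? Unless something else is named, an energy here is an electronic energy at B3LYP-D3(BJ)/def2-SVP in the gas phase, and a barrier is counted from the separated molecules.

The calculation gives a barrier of 2.6 kcal/mol in electronic energy above the separated molecules at B3LYP-D3(BJ)/def2-SVP in the gas phase. The first single point yields a barrier of 2.9 kcal/mol in electronic energy above the separated molecules at B3LYP-D3(BJ)/6-31G(d)//B3LYP-D3(BJ)/def2-SVP in the gas phase. The second yields a barrier of 5.6 kcal/mol in electronic energy above the separated molecules at M06-2X/6-311+G(d,p)//B3LYP-D3(BJ)/def2-SVP in the gas phase, and the third stands at a barrier of 8.4 kcal/mol in electronic energy above the separated molecules at M06-2X/def2-TZVP//B3LYP-D3(BJ)/def2-SVP in the gas phase. Next comes a barrier of 5.8 kcal/mol in electronic energy above the separated molecules at ωB97X-D/def2-SVP//B3LYP-D3(BJ)/def2-SVP in the gas phase. The last single point yields a barrier of 9.7 kcal/mol in electronic energy above the separated molecules at ωB97X-D/def2-TZVP//B3LYP-D3(BJ)/def2-SVP in the gas phase.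

Now the reaction energies, in the same sequence of levels. The sequence opens with a reaction energy of -45.1 kcal/mol in electronic energy between the separate, relaxed molecules of the two sides at B3LYP-D3(BJ)/def2-SVP in the gas phase. Then comes a reaction energy of -46.2 kcal/mol in electronic energy between the separate, relaxed molecules of the two sides at B3LYP-D3(BJ)/6-31G(d)//B3LYP-D3(BJ)/def2-SVP in the gas phase. The third entry is a reaction energy of -51.5 kcal/mol in electronic energy between the separate, relaxed molecules of the two sides at M06-2X/6-311+G(d,p)//B3LYP-D3(BJ)/def2-SVP in the gas phase, and the fourth is a reaction energy of -48.6 kcal/mol in electronic energy between the separate, relaxed molecules of the two sides at M06-2X/def2-TZVP//B3LYP-D3(BJ)/def2-SVP in the gas phase. The fifth is a reaction energy of -53.2 kcal/mol in electronic energy between the separate, relaxed molecules of the two sides at ωB97X-D/def2-SVP//B3LYP-D3(BJ)/def2-SVP in the gas phase. The sequence closes with a reaction energy of -49.6 kcal/mol in electronic energy between the separate, relaxed molecules of the two sides at ωB97X-D/def2-TZVP//B3LYP-D3(BJ)/def2-SVP in the gas phase.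

What remains is the distance of each single-point barrier from the barrier at the level of the geometry, taken in the same sequence. To begin, in electronic energy in the gas phase, the change from B3LYP-D3(BJ)/def2-SVP to B3LYP-D3(BJ)/6-31G(d)//B3LYP-D3(BJ)/def2-SVP moves the barrier, counted from the separated molecules, by 0.3 kcal/mol, which counts as about the same. Next, in electronic energy in the gas phase, the change from B3LYP-D3(BJ)/def2-SVP to M06-2X/6-311+G(d,p)//B3LYP-D3(BJ)/def2-SVP raises the barrier, counted from the separated molecules, by 3.0 kcal/mol. For the third single point, in electronic energy in the gas phase, the change from B3LYP-D3(BJ)/def2-SVP to M06-2X/def2-TZVP//B3LYP-D3(BJ)/def2-SVP raises the barrier, counted from the separated molecules, by 5.8 kcal/mol. For the fourth, in electronic energy in the gas phase, the change from B3LYP-D3(BJ)/def2-SVP to ωB97X-D/def2-SVP//B3LYP-D3(BJ)/def2-SVP raises the barrier, counted from the separated molecules, by 3.2 kcal/mol. Finally, in electronic energy in the gas phase, the change from B3LYP-D3(BJ)/def2-SVP to ωB97X-D/def2-TZVP//B3LYP-D3(BJ)/def2-SVP raises the barrier, counted from the separated molecules, by 7.1 kcal/mol.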